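Two bonds have to be made and one broken in `CN=[C:7]=[N:8]C.FC(F)(F)c1cccc([C:9](=[O:6])[OH:3])c1>>C/N=[C:7](/[NH:8]C)[O:6][C:9](c1cccc(C(F)(F)F)c1)=[O:3]`: N8-H3 and C7-O6 are new on the product side, and O3-H3 is gone. As drawn, from left to right, this step is an addition of a carboxylic acid to a carbodiimide over a ring of six, giving the O-acylisourea.

The left side has two separate molecules. One is the carbodiimide `CN=[C:7]=[N:8]C`, whose central carbon C7 carries two carbon-nitrogen double bonds, one of them to N8. Each of the two nitrogens bears a methyl group. The other is the carboxylic acid `[O:6]=[C:9]([OH:3])c1cccc(C(F)(F)F)c1`, whose carboxyl carbon C9 carries the carbonyl oxygen O6 and the hydroxyl oxygen O3, with H3 on O3. C9 stands on a benzene ring, and a trifluoromethyl group stands meta to it on that ring.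

The right side has one molecule, `C/N=[C:7](/[NH:8]C)[O:6][C:9](=[O:3])c1cccc(C(F)(F)F)c1`. H3 passes from O3 to N8, and N8 now carries the former H3 and its methyl group. N8-C7 drops to a single bond. O6 now bridges C7 and C9: O6-C9 drops to a single bond, and C9-O3 rises to a double bond. The two oxygens of the acid have traded roles, with O3 as the carbonyl oxygen of the product. C7 in the product has three neighbours: N8, O6 and the second nitrogen, which is joined to it by a double bond and bears a methyl group. C9 has three as well: O3, O6 and the benzene ring.

The geometries come from B3LYP-D3(BJ)/def2-SVP and stay the same at both levels; by reaction energy is meant the difference between the separate, relaxed molecules of the two sides; all energies are electronic energies in the gas phase. At B3LYP-D3(BJ)/def2-SVP this step's reaction energy is -20.9 kcal/mol; at ωB97M-V/def2-TZVP it is -18.8 kcal/mol, a shift of +2.1 kcal/mol. For this class (49 counted steps), the same change of level shifts the reaction energy by +2.3 kcal/mol in the median, by +2.0 kcal/mol to +3.1 kcal/mol in eight of ten; this step is among those counted and lies inside that span. For a further step in this class, the estimate of the reaction energy at ωB97M-V/def2-TZVP is the value at B3LYP-D3(BJ)/def2-SVP plus 2.3 kcal/mol; 0.8 kcal/mol is the margin (how far that span reaches from its median); it is the shift's spread that the margin measures: how near either level comes to the true value is another matter. Worked on this step, -20.9 kcal/mol plus 2.3 kcal/mol makes -18.6 kcal/mol, against -18.8 kcal/mol at ωB97M-V/def2-TZVP, 0.2 kcal/mol away, inside the margin.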